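`CCO[C@]1(C)C[C@@H:5]2[C:9](=O)[O:7][C@H:3]1[CH:1]=[CH:6]2`

An ethoxy group and a methyl group sit on the ring carbon bonded to C3 in the reactant of `CCO[C@]1(C)C[C@@H:5]2[C:9](=O)[O:7][C@H:3]1[CH:1]=[CH:6]2>>O=[C:9]=[O:7].CCO[C@]1(C)C[CH:5]=[CH:6][CH:1]=[CH:3]1`. The step drawn here, read from left to right, is a retro-Diels-Alder loss of carbon dioxide from the bicyclic adduct of a 2-pyrone and an alkene.

What is the reactant? `CCO[C@]1(C)C[C@H:5]2[CH:6]=[CH:1][C@@H:3]1[O:7][C:9]2=O` has two bridgehead carbons, C3 and C5, each carrying one hydrogen and linked to the other by three bridges of two atoms each. One bridge is the alkene unit, with C1 on C3 and C6 on C5. The second is the cyclic ester unit: C9, which bears the carbonyl oxygen, is bonded to C5, and O7 is bonded to C3. The third is a methylene group on C5 and the ether carbon on C3.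

What are the products? One is carbon dioxide, `O=[C:9]=[O:7]`, built from C9, O7 and the carbonyl oxygen. The other, `CCO[C@@]1(C)[CH:3]=[CH:1][CH:6]=[CH:5]C1`, is a six-membered carbocycle with two double bonds, and its ring holds C5, C6, C1, C3, the methylene group and the ether carbon.

Which bonds change? C5-C9 breaks and C3-O7 breaks. C5-C6 rises to a double bond, as does C1-C3, while C6-C1 drops to a single bond. O7-C9 rises to a double bond.

What becomes of the bridgeheads? C3 and C5 are stereocentres in the reactant; in the diene, each is a doubly bonded carbon with one hydrogen.

By reaction energy is meant the difference between the separate, relaxed molecules of the two sides; electronic energies in the gas phase are used throughout; one set of geometries, optimised at B3LYP-D3(BJ)/def2-SVP, serves both levels.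

For this step the calculation gives a reaction energy of -2.5 kcal/mol at B3LYP-D3(BJ)/def2-SVP and of -1.4 kcal/mol at ωB97M-V/def2-TZVP: the reaction energy shifts by +1.1 kcal/mol.

In this class, with 384 steps counted, the shift has its median at +1.5 kcal/mol; +0.7 kcal/mol to +2.7 kcal/mol holds eight of ten; among those counted, this step lies inside that span.

On a further step of the class, the estimate of the reaction energy at ωB97M-V/def2-TZVP is the value at B3LYP-D3(BJ)/def2-SVP plus 1.5 kcal/mol, give or take 1.2 kcal/mol, that span's farthest reach from its median; what the margin covers is the shift's spread among the counted steps, not the error of either level.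

On this step: -2.5 kcal/mol plus 1.5 kcal/mol gives -1.0 kcal/mol, where ωB97M-V/def2-TZVP gives -1.4 kcal/mol, 0.4 kcal/mol away, inside the margin.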